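In `C[C:8](=O)[C@:2]1(C)[CH:6]=[CH:9][C:7](c2ncco2)=[CH:5]1>>C[C:8](=O)[C@H:6]1[C:2](C)=[CH:5][C:7](c2ncco2)=[CH:9]1`, the bond C8-C6 has to form and the bond C8-C2 has to break. As drawn, from left to right, this step is a [1,5]-sigmatropic shift of an acyl group around a cyclopentadiene ring. The acetyl carbon C8 starts on C2, the ring carbon that also bears the methyl group, and ends on C6, a neighbour of C2 in the five-membered ring. C6 keeps its hydrogen, and the oxazole ring stays on C7. The ring double bonds are redrawn: C2-C5 rises to a double bond and C9-C7 rises to a double bond, and C6-C9 drops to a single bond and C7-C5 drops to a single bond.

The saddle point and the minima on both sides of it were optimised at B3LYP-D3(BJ)/def2-SVP, and every other level in this account is a single point on those structures. Three questions stay open from the drawings alone. How high does the saddle point stand above the reactant? On which side of zero does the reaction energy lie? How far do these two numbers differ from one level of theory to another?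

Unless something else is named, an energy here is an electronic energy at B3LYP-D3(BJ)/def2-SVP in the gas phase and a barrier is counted from the reactant at its lowest located minimum. The level that supplied the structures yields a 19.0 kcal/mol barrier above the reactant at its lowest located minimum, in electronic energy at B3LYP-D3(BJ)/def2-SVP in the gas phase. Between the two ends of the step stands a reaction energy that comes to -2.2 kcal/mol between the reactant and the product, each at its lowest located minimum, in electronic energy at B3LYP-D3(BJ)/def2-SVP in the gas phase.

Now take the dispersion term away, which leaves B3LYP/def2-SVP on the structures already in hand. The calculation then has an 18.9 kcal/mol barrier above the reactant at its lowest located minimum, in electronic energy at B3LYP/def2-SVP//B3LYP-D3(BJ)/def2-SVP in the gas phase. The step carries a reaction energy that comes to -2.9 kcal/mol between the reactant and the product, each at its lowest located minimum, in electronic energy at B3LYP/def2-SVP//B3LYP-D3(BJ)/def2-SVP in the gas phase. What does that term do to the barrier? At B3LYP-D3(BJ)/def2-SVP, in electronic energy, the D3(BJ) dispersion term moves the barrier, counted from the reactant at its lowest located minimum, by 0.1 kcal/mol: the two values count as about the same.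

Next comes PBE0-D3(BJ)/def2-SVP, a change of functional on the same basis set. This single point returns a 17.7 kcal/mol barrier above the reactant at its lowest located minimum, in electronic energy at PBE0-D3(BJ)/def2-SVP//B3LYP-D3(BJ)/def2-SVP in the gas phase. For the two ends of the step it provides a reaction energy that comes to -2.3 kcal/mol between the reactant and the product, each at its lowest located minimum, in electronic energy at PBE0-D3(BJ)/def2-SVP//B3LYP-D3(BJ)/def2-SVP in the gas phase. How far is that barrier from the starting value? From B3LYP-D3(BJ)/def2-SVP to PBE0-D3(BJ)/def2-SVP//B3LYP-D3(BJ)/def2-SVP the barrier, counted from the reactant at its lowest located minimum, falls by 1.3 kcal/mol; both barriers are in electronic energy in the gas phase.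

Three levels remain, and each of them changes the basis set as well as the functional. One functional on two basis sets comes up now, beginning with ωB97X-D/def2-TZVP. There the saddle point is assigned a 21.5 kcal/mol barrier above the reactant at its lowest located minimum, in electronic energy at ωB97X-D/def2-TZVP//B3LYP-D3(BJ)/def2-SVP in the gas phase. The two minima are separated by a reaction energy that comes to -2.4 kcal/mol between the reactant and the product, each at its lowest located minimum, in electronic energy at ωB97X-D/def2-TZVP//B3LYP-D3(BJ)/def2-SVP in the gas phase. From B3LYP-D3(BJ)/def2-SVP to ωB97X-D/def2-TZVP//B3LYP-D3(BJ)/def2-SVP the barrier, counted from the reactant at its lowest located minimum, rises by 2.5 kcal/mol; both barriers are in electronic energy in the gas phase.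

The second basis set makes the level ωB97X-D/6-311+G(d,p). Its single points yield a 21.7 kcal/mol barrier above the reactant at its lowest located minimum, in electronic energy at ωB97X-D/6-311+G(d,p)//B3LYP-D3(BJ)/def2-SVP in the gas phase. The two ends of the step now stand at a reaction energy that comes to -2.0 kcal/mol between the reactant and the product, each at its lowest located minimum, in electronic energy at ωB97X-D/6-311+G(d,p)//B3LYP-D3(BJ)/def2-SVP in the gas phase. From B3LYP-D3(BJ)/def2-SVP to ωB97X-D/6-311+G(d,p)//B3LYP-D3(BJ)/def2-SVP the barrier, counted from the reactant at its lowest located minimum, rises by 2.7 kcal/mol; both barriers are in electronic energy in the gas phase.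

The last level keeps the basis set of the first of this pair under another functional, and the calculation here arrives at a 21.8 kcal/mol barrier above the reactant at its lowest located minimum, in electronic energy at ωB97M-V/def2-TZVP//B3LYP-D3(BJ)/def2-SVP in the gas phase. For the step as a whole it provides a reaction energy that comes to -1.6 kcal/mol between the reactant and the product, each at its lowest located minimum, in electronic energy at ωB97M-V/def2-TZVP//B3LYP-D3(BJ)/def2-SVP in the gas phase. From B3LYP-D3(BJ)/def2-SVP to ωB97M-V/def2-TZVP//B3LYP-D3(BJ)/def2-SVP the barrier, counted from the reactant at its lowest located minimum, rises by 2.8 kcal/mol; both barriers are in electronic energy in the gas phase.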